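What can be read off the drawings before any number is asked for? The first partner is `C=[CH:3][CH:2]=O`. Its C2 is the formyl carbon, bearing the oxygen, and C3 next to it is the inner carbon of a vinyl group. The second partner is `N[CH:1]=[CH2:5]`, in which C1 bears the amino group and C5 is the methylene end of the double bond. The product is `C=[CH:3][CH:1](N)[CH2:5][CH:2]=O`. There C1 carries the amino group and the vinyl group, and C5 sits between C1 and the formyl carbon. C1-C3 forms. C5-C2 forms. C2-C3 breaks. C1-C5 drops to a single bond. The reacting atoms form a ring of four atoms at the transition state.

What would one make of this without a calculation? The forecaster reasoned that this is an exchange between a double bond and a single bond through four centres. It reasoned that such an exchange is poorly suited to a closed-shell pathway, and that cutting a plain single bond beside a carbonyl group costs much, so the barrier should be very high. The forecaster pictured C5 moving onto C2 as the opening motion. That attack was expected to push electron density into the carbonyl group and so to weaken C2-C3. Only then would C3 close onto C1, so the breaking of C2-C3 was expected to run ahead of the forming of C1-C3. The forecaster concluded that the path would run in two stages, attack and rupture in one, closure in the other, with a single transition state between them. The forecaster argued that C2-C3 would have to be largely broken for C1-C3 to form, so the transition state should lie late.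

What has to be fixed before the path can be followed? Two conventions. For the energies, what follows is electronic energy at B3LYP-D3(BJ)/def2-SVP in the gas phase wherever nothing else is named, with each barrier counted from the complex of the two partners. For the bonds, the bond orders are of Wiberg's kind, in the IAO basis.

Where do the four atoms stand on the way up? The thing to look at is the contact between the methylene end and the formyl carbon, set against the other two bonds: at 23% of the stretch of the path in which the bonds change the electronic energy at B3LYP-D3(BJ)/def2-SVP in the gas phase is 29.7 kcal/mol above the complex of the two partners, with C1-C3 at 2.54 Å (bond order 0.03), C5-C2 at 1.94 Å (0.36), C2-C3 at 1.52 Å (0.97).

Where does the top lie? The transition state lies at 58% of the stretch of the path in which the bonds change. How high is it? The path's own maximum amounts to a 51.7 kcal/mol barrier in electronic energy above the complex of the two partners at B3LYP-D3(BJ)/def2-SVP in the gas phase. A second functional on the same geometry yields a 51.9 kcal/mol barrier in electronic energy above the complex of the two partners at ωB97M-V/def2-TZVP//B3LYP-D3(BJ)/def2-SVP in the gas phase. On the height, the blind forecast of 50.0 kcal/mol for the barrier in electronic energy above the complex of the two partners at B3LYP-D3(BJ)/def2-SVP in the gas phase was 1.7 kcal/mol too low, which counts as a hit. Regarding the place of the top, the blind forecast that the transition state would be late does not hold: judged by how far the bond changes have come, the transition state is central.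

What is left to do beyond the top? The bonds to inspect now are the one that holds the vinyl group to the formyl carbon and the one that is to hold it to C1: at 77% of the stretch of the path in which the bonds change the electronic energy at B3LYP-D3(BJ)/def2-SVP in the gas phase is 39.8 kcal/mol above the complex of the two partners, with C1-C3 at 1.92 Å (bond order 0.67), C5-C2 at 1.54 Å (0.93), C2-C3 at 2.04 Å (0.25).

Do the bonds change one after the other? The calculation settles this for one pair: along the path C1-C3 lags behind C5-C2. Likewise, along the path C2-C3 lags behind C5-C2. For the remaining pair, the blind forecast that C2-C3 would change before C1-C3 along the path has the numbers leaning in its favour: the bond orders beyond the top put C2-C3 ahead, though the lead is not large enough on every measure for a firm call. The forecast that the path would run in two stages does not hold: along the path the bonds change in one stage.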